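Start with what hangs on the reacting atoms. In the ketene `C[CH:5]=[C:6]=O` a methyl group sits on C5, and C6 beside it is the central carbon, carrying the ketene oxygen. In the aldehyde `Fc1ccc([CH:2]=[O:8])cc1` a fluorophenyl ring sits on C2, and O8 is the carbonyl oxygen on that same carbon. The fluorine stands on the ring and touches no reacting atom. Written for the cis lactone, the change is `C[CH:5]=[C:6]=O.Fc1ccc([CH:2]=[O:8])cc1>>C[C@@H:5]1[C:6](=O)[O:8][C@@H:2]1c1ccc(F)cc1`. Two bonds form, C5-C2 and C6-O8. C5-C6 and C2-O8 each drop to a single bond. The product is a lactone with a four-membered ring.

Both paths make these same bonds from the same two molecules. They go by the names of their products: the cis lactone `C[C@@H]1C(=O)O[C@@H]1c1ccc(F)cc1`, with the methyl group and the fluorophenyl ring on the same side of the new ring, and the trans lactone `C[C@@H]1C(=O)O[C@H]1c1ccc(F)cc1`, with the two on opposite sides.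

From the structures alone, the aldehyde would approach with its ring turned either in toward the ketene terminus or out from it. The forecaster reasoned that the inward approach would lead to the cis lactone. It reasoned that the ring would gain a helpful contact with the ketene there, and that the outward approach would give up this contact. The forecaster judged that the methyl group would do little harm because the carbon-carbon bond would still be long at the transition state. The fluorophenyl ring was expected to be a good partner for this contact. The forecaster expected that the cis lactone path would have the lower barrier. The forecaster guessed a figure for the gap too.

Unless something else is named, an energy here is an electronic energy at ωB97M-V/def2-TZVP on geometries from B3LYP-D3(BJ)/def2-SVP in the gas phase, and a barrier is counted from the separated molecules. The blind forecast that the cis lactone path would have the lower barrier does not hold: the barrier in electronic energy above the separated molecules at ωB97M-V/def2-TZVP//B3LYP-D3(BJ)/def2-SVP in the gas phase on the trans lactone path, 22.1 kcal/mol, is lower than that on the cis lactone path, 24.5 kcal/mol. On the size of the gap, the blind forecast of 1.5 kcal/mol for the gap by which the cis lactone path would lie below the other, both barriers taken in electronic energy above the separated molecules at ωB97M-V/def2-TZVP//B3LYP-D3(BJ)/def2-SVP in the gas phase, came out 3.9 kcal/mol too large. The trans lactone path is favoured over the cis lactone path, of the paths computed. In the calculation, the barrier in electronic energy above the separated molecules at ωB97M-V/def2-TZVP//B3LYP-D3(BJ)/def2-SVP in the gas phase of the cis lactone path lies 2.4 kcal/mol above that of the trans lactone path. A second pair of barriers stands beside these: the barrier in electronic energy above the separated molecules at B3LYP-D3(BJ)/def2-SVP in the gas phase on the trans lactone path, 15.4 kcal/mol, is lower than that on the cis lactone path, 18.5 kcal/mol. Turning to the products, the reaction energy in electronic energy between the separate, relaxed molecules of the two sides at ωB97M-V/def2-TZVP//B3LYP-D3(BJ)/def2-SVP in the gas phase on the trans lactone path, -30.9 kcal/mol, and that on the cis lactone path, -31.0 kcal/mol, are about the same.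

Now the transition states, where the two paths can be set against each other bond by bond. Take the carbon-carbon bond to begin with: C5-C2 at the transition state of the cis lactone path, 2.49 Å, is shorter than that bond at the transition state of the trans lactone path, 2.56 Å. At the carbon-oxygen bond that closes the ring, C6-O8 at the transition state of the trans lactone path, 1.60 Å, is shorter than that bond at the transition state of the cis lactone path, 1.67 Å. Bond orders are Wiberg bond orders in the IAO basis, at B3LYP-D3(BJ)/def2-SVP. Each path can now be asked how far its two new bonds have come. At the transition state of the cis lactone path, C5-C2 is less advanced than C6-O8, and at the transition state of the trans lactone path, C5-C2 is less advanced than C6-O8. Over both new bonds at once, the two paths are about the same in the mean share of their change in bond order that the two forming bonds have made and the synchronicity, all at the transition state. Does the C6-O8 distance at the transition state go along with the barrier? In this pair the lower barrier in electronic energy above the separated molecules at ωB97M-V/def2-TZVP//B3LYP-D3(BJ)/def2-SVP in the gas phase goes with the shorter C6-O8 distance at the transition state.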